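What could the forecaster see, and what not? It saw the two reactants, `[C-:2]#[O+:8]` and `[H]/N=[CH:3]\[O:7]C`, the product `[H]/N=[CH:3]\[C:2](=[O:8])[O:7]C`, and the list of bonds that change. It saw no length, no bond order and no energy from any calculation.

The drawn structures give this. In the reactants C3 is bonded to O7, and C2 is bonded only to O8. In the product C2 sits between C3 and O7. C2-C3 forms, C2-O7 forms, and C3-O7 breaks. The three reacting atoms C2, C3 and O7 make a ring of three atoms at the transition state.

What did the forecaster make of this? The forecaster pictured C2 attacking C3 while O7 would swing over from C3 onto C2. The forecaster reasoned that a three-centre insertion of this kind should be costly. It reasoned that C3 would resist the attack, and that the migrating oxygen would have to sit in a tight triangle. It thought that carbon monoxide would get nothing back until the new carbonyl group was developed. A high barrier was therefore expected. The forecaster judged that the forming bonds should be partly made while the breaking bond would be only moderately stretched, so that the transition state should be central. It expected both forming bonds to be stretched to about the same extent, and it expected C2-O7 to be the slightly longer one because the oxygen shift should be the less advanced.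

What has to be known to test this? To begin with, the geometry of the triangle. The calculation gives lengths of 1.59 Å for C2-C3 and 1.93 Å for C2-O7 and 1.75 Å for C3-O7 at the transition state. On the two bonds to O7: C3-O7 at the transition state, 1.75 Å, is shorter than C2-O7, 1.93 Å.

Lengths alone do not say how far a bond has changed, and that needs a definition: by bond order is meant the Wiberg bond order in the IAO basis, by charge the IAO charge, at B3LYP-D3(BJ)/def2-SVP on the data set's geometries. The calculation gives a C2-C3 bond order of 0.79 at the transition state, a C2-O7 bond order of 0.37 and a C3-O7 bond order of 0.46. How far has each bond come? For the two forming bonds, C2-C3 has made 85% of its change in bond order, and C2-O7 has made 33% of its change in bond order. By length and by bond order alike, these two bonds are less evenly stretched than the forecaster expected. For the breaking bond, C3-O7 has made 58% of its change in bond order. The average is the next thing to ask about: on average the three forming and breaking bonds stand at 59% of their change in bond order. How evenly do the three bonds change? The calculation gives a synchronicity of 0.78 at the transition state. The carbonyl bond of carbon monoxide is the remaining item, and the calculation gives a C2-O8 bond order of 2.24 at the transition state.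

Now the energies, and with them the question of what they are counted from: barriers are counted from the separate reactants, each as the data set optimised it on its own; unless something else is named they are given in electronic energy, in the gas phase, at B3LYP-D3/TZVP. The saddle point and the energies, at B3LYP-D3/TZVP, come from the RGD1 data set, which assigned the saddle point to this reaction with a trained classifier and reports no path followed from it at a DFT level; ours, on the data set's geometries, are the bond orders and charges, at B3LYP-D3(BJ)/def2-SVP. How high is the climb? The calculation gives a barrier of 61.1 kcal/mol in electronic energy at B3LYP-D3/TZVP in the gas phase (above the separate reactants, each as the data set optimised it on its own). What lies on the product side? The calculation gives a reaction energy of -14.7 kcal/mol in electronic energy at B3LYP-D3/TZVP in the gas phase (between the molecules of the two sides, each as the data set optimised it on its own). For the way back the calculation gives a reverse barrier in electronic energy at B3LYP-D3/TZVP in the gas phase (above the product as the data set optimised it on its own) that comes to 75.8 kcal/mol.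

That leaves the verdicts, item by item. On the carbon-carbon distance: the blind forecast of 1.98 Å for C2-C3 at the transition state was 0.39 Å too long. On the distance from C2 to the migrating oxygen: the forecast of 2.05 Å for C2-O7 was 0.12 Å too long, which counts as a hit. On the place of the saddle point: the blind forecast that the transition state would be central holds: the saddle point is central. On the barrier: the blind forecast of 52.0 kcal/mol for the barrier in electronic energy at B3LYP-D3/TZVP in the gas phase (above the separate reactants, each as the data set optimised it on its own) was 9.1 kcal/mol too low.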